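The reaction `C[C:9](=[CH2:4])[N-:6][N+:3]#[C:5]c1ccccn1>>C[C:9]1=[N:6][N:3]=[C:5](c2ccccn2)[CH2:4]1` carries a pyridine ring on C5, joined through the ring carbon next to the pyridine nitrogen, a methyl group on C9, and two hydrogens on C4. The step drawn here, read from left to right, is a 1,5-electrocyclisation of an N-vinyl nitrile imine. The reacting part of the reactant `[CH2:4]=[C:9](C)[N-:6][N+:3]#[C:5]c1ccccn1` is an open chain of five atoms: the methylene carbon C4 is double-bonded to C9, C9 is single-bonded to N6, N6 bears a formal negative charge and is joined to N3, which bears a formal positive charge, and N3 is triple-bonded to C5. C5-C4 is the new bond, and it links the two ends of that chain. No bond breaks as drawn. C9-C4 drops to a single bond, and N6-C9 rises to a double bond. C5-N3, triple in the reactant, is a double bond in the product. The formal charges on N6 and N3 are absent from the drawn product. The product `CC1=NN=C(c2ccccn2)C1` is a neutral molecule that contains a five-membered ring with two adjacent nitrogen atoms. One set of geometries, optimised at B3LYP-D3(BJ)/def2-SVP, serves both levels; reaction energies are differences between the reactant and the product, each at its lowest located minimum; the energies are electronic, in the gas phase. From M06-2X/def2-TZVP to ωB97M-V/def2-TZVP this step's reaction energy goes from -48.7 kcal/mol to -55.0 kcal/mol, a shift of -6.3 kcal/mol. Within the class, over 133 counted steps, shifts run from -6.5 kcal/mol to -5.1 kcal/mol in eight cases of ten, with a median of -5.8 kcal/mol; among those counted, this step lies inside that span. As to a further step of the class, the reaction energy at ωB97M-V/def2-TZVP is estimated as the one at M06-2X/def2-TZVP less 5.8 kcal/mol, allowing 0.7 kcal/mol (how far the span above reaches from its median); the margin is on the shift between the two levels alone, not on how accurate either level is. For this step the rule yields -48.7 kcal/mol less 5.8 kcal/mol, that is -54.5 kcal/mol; at ωB97M-V/def2-TZVP the calculation gives -55.0 kcal/mol, 0.5 kcal/mol away, inside the margin.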